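Notes to self on the vinyl ether `C#C[C@@H](OC=C)C(=O)CC` going to the allenyl aldehyde `CCC(=O)C=C=CCC=O`. On seeing the structures, the forecaster thought of one shift in which all six reacting atoms take part as a cyclic array. The labelled reaction is `CCC(=O)[C@@H:5]([C:7]#[CH:3])[O:2][CH:1]=[CH2:8]>>CCC(=O)[CH:5]=[C:7]=[CH:3][CH2:8][CH:1]=[O:2]`. Reading it off the drawing: O2-C5 breaks, C8-C3 forms, the vinyl ether end turns into an aldehyde, and the alkyne carbons C7 and C3 end up inside an allene. The ketone sits on C5, and C3 is the terminal alkyne carbon with only a hydrogen on it.

The forecaster reasoned that the ketone on C5 would conjugate with the double bond developing at C5 as the carbon-oxygen bond lengthens, and it reasoned that this should take something off the barrier. The forecaster argued that building an allene should make the shift harder than the allyl version. It thought the s-cis arrangement of the ketone against the developing double bond might add a touch on top. From these opposing pulls the forecaster inferred its figure for the barrier.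

For the geometry, the forecaster pictured a fairly synchronous transition state. It reasoned that the carbon-oxygen bond would run a little in front since it is the weaker and polarized one. The forecaster assumed that both partial bonds would stand roughly midway between their reactant and product values, so it expected a central transition state.

Now the calculation, geometry before energy. The saddle point has the ketone's carbonyl group s-cis to the developing C5-C7 double bond, with the reacting atoms in a ring of six, and the path has a single stage. The new carbon-carbon contact comes out as a C8-C3 distance of 2.40 Å at the transition state, on its way to a C8-C3 distance of 1.51 Å at the product end of the path. The blind forecast of 2.25 Å for C8-C3 at the transition state is 0.15 Å shorter than the calculated value and counts as a hit. The ether bond starts from an O2-C5 distance of 1.42 Å at the reactant end of the path, and the optimised saddle point has an O2-C5 distance of 1.86 Å at the transition state. On this second length, the forecast of 1.98 Å for O2-C5 is 0.12 Å longer than the calculated value and counts as a hit.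

How far have the bonds come, counted in bond order? A convention to fix beforehand: by bond order is meant the Wiberg bond order in the IAO basis, by charge the IAO charge, at B3LYP-D3(BJ)/def2-SVP. The saddle point has C8-C3 with a bond order of 0.24 at the transition state and O2-C5 with a bond order of 0.48. Around the rest of the ring stand C1-O2 with a bond order of 1.33, C5-C7 with a bond order of 1.31 and C8-C1 with a bond order of 1.58. The former triple bond shows up as C7-C3 with a bond order of 2.54. As percentages, C8-C3 stands at 24% of its change in bond order, whereas O2-C5 stands at 49% of its change in bond order. Worth keeping beside these: at the transition state, O2-C5 is further along than C8-C3. The computed measure of evenness is a synchronicity of 0.66 at the transition state. By bond order, the transition state is less synchronous than the forecaster pictured. Averaged, the two forming and breaking bonds have made 37% of their change in bond order on average at the transition state. Where the saddle point sits on the path: the blind forecast that the transition state would be central does not hold: the transition state is early.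

Charges, for my own reference, reactant next to saddle point. Oxygen goes from a charge of -0.33 e on O2 at the reactant end of the path to a charge of -0.40 e on O2 at the transition state. The carbon it leaves goes from a charge of 0.03 e on C5 at the reactant end of the path to a charge of -0.04 e on C5 at the transition state.

Then the energies. Convention: unless something else is named, an energy here is an electronic energy at ωB97M-V/def2-TZVP on geometries from B3LYP-D3(BJ)/def2-SVP in the gas phase, and a barrier is counted from the minimum at the reactant end of the path. The whole step comes with a -26.7 kcal/mol reaction energy in electronic energy between the minima at the two ends of the path at ωB97M-V/def2-TZVP//B3LYP-D3(BJ)/def2-SVP in the gas phase. A note on the medium: going from the gas phase to the SMD (solvation model based on density) continuum model of acetonitrile at B3LYP-D3(BJ)/def2-SVP, in electronic energy, lowers the barrier, counted from the reactant at its lowest located minimum, by 1.7 kcal/mol. For the height of the saddle point, on the geometries optimised at B3LYP-D3(BJ)/def2-SVP, the saddle point's and those of the minima on both sides, the barrier in electronic energy above the minimum at the reactant end of the path in the gas phase comes to 23.3 kcal/mol at B3LYP-D3(BJ)/def2-SVP, 22.6 kcal/mol at B3LYP/6-31G(d), 21.1 kcal/mol at B3LYP-D3(BJ)/6-31G(d), 22.0 kcal/mol at B3LYP-D3(BJ)/def2-TZVP and 29.3 kcal/mol at ωB97M-V/def2-TZVP. The blind forecast of 30.5 kcal/mol for the barrier in electronic energy above the minimum at the reactant end of the path at ωB97M-V/def2-TZVP//B3LYP-D3(BJ)/def2-SVP in the gas phase lies 1.2 kcal/mol over the calculated value and counts as a hit.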